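The forecaster's first thought on seeing `[H]/N=[C:7]1/[C:6](N)=[N:8][CH2:9]1` beside `N=[C:7]=[C:6](N)[N:8]=[CH2:9]` was that a small ring should open when one of its single bonds gives way. What the drawings show is plain enough. The reactant is a four-membered ring made of C6, C7, C9 and N8. C7 carries an imine nitrogen outside the ring, C6 carries an amino group, and C9 is a methylene group. In the product the ring is gone: C9-C7 breaks, C6-C7 rises to a double bond, C6-N8 drops to a single bond, and C9-N8 rises to a double bond. The chain that results has the methylene carbon doubly bonded to N8 at one side and C7 doubly bonded both to C6 and to its outer nitrogen at the other.

For the barrier, the forecaster reasoned that the cost should lie in stretching the breaking single bond and twisting the two ring atoms it joins. Against that cost it expected a gain from opening the ring and from the longer conjugated chain. It thought that the ring nitrogen and the outer imine would polarise the double bonds. It argued that the amino group should steady the cumulated carbon being made, and, mistakenly, that C7 would need little change of hybridisation because it already has a double bond outside the ring; in fact C7 goes from a trigonal imine carbon to the sp centre of a ketenimine. The forecaster concluded that the barrier should come out somewhat under that of a plain all-carbon ring of the same kind. For the geometry it pictured the breaking bond as clearly stretched at the saddle point, with the new double bonds expected to be only partly made. The forecaster judged that a large stretch would be needed, so it expected a transition state of the middle kind.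

The RGD1 data set gives the saddle point and the energies: electronic energies at B3LYP-D3/TZVP in the gas phase, each side as the set optimised it. Ours, on the set's geometries, are the bond orders (Wiberg, IAO basis) and the IAO charges, at B3LYP-D3(BJ)/def2-SVP. The set assigned the saddle point to this reaction with a trained classifier, and it reports no path followed from it at a DFT level.

The bond to look at is the one that breaks. The optimised saddle point has C9-C7 measuring 2.24 Å at the transition state, and the forecast of 2.10 Å for C9-C7 was 0.14 Å too short, which counts as a hit. The four reacting atoms form a ring of four at the saddle point, and the bond orders around it describe how each link stands there. The breaking link appears as C9-C7 with a bond order of 0.46. Its three neighbours in the ring are C6-C7 with a bond order of 1.17, C6-N8 with a bond order of 1.44 and C9-N8 with a bond order of 1.38.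

Now the energies. Between reactant and product the calculation finds a 12.7 kcal/mol reaction energy. For the way back to the ring there is a 19.1 kcal/mol reverse barrier above the product. Ring opening itself carries a barrier of 31.8 kcal/mol above the reactant, and the blind forecast of 30.0 kcal/mol for the barrier was 1.8 kcal/mol too low, which counts as a hit.

What remains is the look of the saddle point. On the share of change in the breaking bond: C9-C7 has made 59% of its change in bond order at the transition state. The blind forecast that the transition state would be central holds: the transition state is central.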